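Let us begin with what the forecaster had in front of it: two structures, the bonds that change, the level and the medium, and nothing computed, with no energy, no distance and no charge. We write the step down as drawn: `C[Si:7](C)(C)[C@@H:4]1[CH:5]=[CH:6][CH:3]=[C:8]1c1ncco1>>C[Si:7](C)(C)[C@H:5]1[CH:4]=[C:8](c2ncco2)[CH:3]=[CH:6]1`. As drawn, from left to right, this step is a [1,5]-sigmatropic shift of a silyl group around a cyclopentadiene ring. Let us read the drawing together. The reactant has a five-membered carbon ring. That ring carries a trimethylsilyl group on the saturated carbon C4 and an oxazole ring on C8, the neighbour of C4. Si7-C4 breaks and Si7-C5 forms, so silicon moves to the adjacent ring carbon C5. In the reactant the ring double bonds are C5-C6 and C3-C8; in the product they are C4-C8 and C6-C3. So C5-C6 and C3-C8 each drop to a single bond, while C4-C8 and C6-C3 each rise to a double bond.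

What would someone with only this drawing say? The forecaster reasoned that silicon is large and polarizable and willing to take a five-coordinate-like environment. A bridging silicon should then stabilize the transition state and hold the barrier down. The forecaster argued that the oxazole group on C8 would stay conjugated with the diene at both ends of the step. It concluded that the step should be close to thermoneutral and that the transition state would be central, with silicon roughly equidistant from C4 and C5. The forecaster pictured both partial bonds stretched past a normal silicon-carbon single bond. It reasoned that the substituent on C8 beside C4 would delay the release slightly, and it expected Si7-C4 to stay very slightly shorter than Si7-C5.

Now we turn to the calculation. One convention comes with every energy we write on the board: the level is B3LYP-D3(BJ)/def2-SVP in the gas phase and the energies are given in electronic energy with zero-point energy, unless something else is named; a barrier is counted from the minimum at the reactant end of the path. For the step in front of us, the calculation gives a barrier of 14.9 kcal/mol in electronic energy with zero-point energy above the minimum at the reactant end of the path at B3LYP-D3(BJ)/def2-SVP in the gas phase. The blind forecast of 16.0 kcal/mol for the barrier in electronic energy with zero-point energy above the minimum at the reactant end of the path at B3LYP-D3(BJ)/def2-SVP in the gas phase lies 1.1 kcal/mol over the calculated value and counts as a hit. Next on the board comes a reaction energy in electronic energy with zero-point energy between the minima at the two ends of the path at B3LYP-D3(BJ)/def2-SVP in the gas phase that comes to 2.7 kcal/mol.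

What does the geometry look like along the way? The optimised structure of the reactant has an Si7-C4 distance of 1.96 Å at the reactant end of the path. Moving to the saddle point, we find an Si7-C4 distance of 2.23 Å at the transition state. The forecast of 2.35 Å for Si7-C4 is 0.12 Å longer than the calculated value and counts as a hit. On the receiving side, the same structure has an Si7-C5 distance of 2.20 Å. The forecast of 2.38 Å for Si7-C5 is 0.18 Å longer than the calculated value. Si7-C5 at the transition state, 2.20 Å, and Si7-C4, 2.23 Å, are about the same. The computed path ends with an Si7-C5 distance of 1.94 Å at the product end of the path.

Let us fix our terms for the electronic picture: charges are IAO charges and bond orders are Wiberg bond orders in the IAO basis. Around silicon we read Si7-C5 with a bond order of 0.39 at the transition state and Si7-C4 with a bond order of 0.34. In the ring the calculation has C4-C8 with a bond order of 1.31 and C6-C3 with a bond order of 1.49. Beside them stand C5-C6 with a bond order of 1.31 and C3-C8 with a bond order of 1.34.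

The charges go up next, each atom at two points. Silicon comes first, Si7 with a charge of 1.13 e at the reactant end of the path and Si7 with a charge of 1.14 e at the transition state. The ring carbon that starts with the silyl group has C4 with a charge of -0.36 e at the reactant end of the path and C4 with a charge of -0.22 e at the transition state. Its neighbour has C5 with a charge of -0.14 e at the reactant end of the path and C5 with a charge of -0.24 e at the transition state.

How far has each bond come at the top of the climb? Si7-C5 has covered 52% of the way to its product bond order, and Si7-C4 has covered 56% of the way to its product bond order. On average the two forming and breaking bonds stand at 54% of their change in bond order. To these we add a synchronicity of 0.96 at the transition state. The blind forecast that the transition state would be central holds: this is a central transition state.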